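In `[CH2:9]=[N+:7]=[N-:3].C/[CH:4]=[CH:5]/C>>C[C@H:4]1[CH2:9][N:7]=[N:3][C@@H:5]1C` the bonds to be made are C9-C4 and N3-C5. The step drawn here, read from left to right, is a 1,3-dipolar cycloaddition of a diazo compound to an alkene. The diazo partner is diazomethane, `[CH2:9]=[N+:7]=[N-:3]`. Its three heavy atoms make a chain: C9 carries two hydrogens and is drawn double-bonded to N7, N7 carries the formal positive charge and is drawn double-bonded to N3, and N3 is the terminal nitrogen, with the formal negative charge and nothing else attached. The alkene is `C/[CH:4]=[CH:5]/C`, a butene with its double bond in the middle of the chain. C4 and C5 each bear one hydrogen and one methyl group, and the two methyl groups are drawn trans across C4-C5. These methyl groups are the only substituents at the reacting carbons, and C9 has nothing beyond its two hydrogens. Apart from the labels, C4 and C5 are equivalent as drawn. The labels join C9 to C4 and N3 to C5. C9-N7 drops to a single bond, and C4-C5 drops to a single bond. N7-N3 is drawn as a double bond on both sides of the arrow. Nothing is drawn as breaking outright, and every atom of both molecules ends up in the one product. The product, `C[C@H:4]1[CH2:9][N:7]=[N:3][C@@H:5]1C`, is a neutral five-membered ring of C4, C9, N7, N3 and C5, with the formal charges gone. C9 is now a ring methylene between C4 and N7, N3 is now bonded to C5, and C4 and C5 keep their methyl groups and hydrogens as stereocentres, each written with a defined configuration. Barriers from the separated molecules, in electronic energy, in the gas phase, on geometries optimised at B3LYP-D3(BJ)/def2-SVP. Between B3LYP-D3(BJ)/def2-SVP and B3LYP-D3(BJ)/def2-TZVP this step's barrier moves by +2.1 kcal/mol: from 15.4 kcal/mol to 17.5 kcal/mol. The 633 steps of its class computed alike show +2.9 kcal/mol in the median for that change, eight of ten between +2.1 kcal/mol and +4.3 kcal/mol: this step lies at the lower edge of that span. For a next step of this class computed alike: add the class's median to the barrier at B3LYP-D3(BJ)/def2-SVP and allow for 1.4 kcal/mol: so near the sum came to the barrier at B3LYP-D3(BJ)/def2-TZVP in eight of ten or more of these steps. For this step too the sum came within the allowance: 18.3 kcal/mol, 0.8 kcal/mol from its barrier at B3LYP-D3(BJ)/def2-TZVP.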